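How high is the climb when these two molecules close a ring? I start from the drawing: `CCOC(=O)[C:8]#[N+:4][S-:3].C/[CH:2]=[N:1]/C>>CCOC(=O)[C:8]1=[N:4][S:3][N:1](C)[C@@H:2]1C`. As drawn, from left to right, this step is a 1,3-dipolar cycloaddition of a nitrile sulfide to an imine. This way round is one of two ways in which these two partners could add; calculation alone does not settle which way such partners take in an experiment. Partner A is `CCOC(=O)[C:8]#[N+:4][S-:3]`, which bears S3, N4 and C8, and partner B is `C/[CH:2]=[N:1]/C`, which bears N1 and C2.

I read the bonds. Two bonds form: C8-C2 and S3-N1. No bond breaks as drawn. C2-N1 drops to a single bond. C8-N4 is drawn triple on the left and double on the right. Now the groups. C8 carries the ester group. C2 carries a methyl group and a hydrogen. N1 carries a methyl group. In partner A, S3 bears a formal minus and N4 a formal plus. The product is a five-membered ring.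

How long are the two new bonds at the saddle point? The optimised structure has lengths of 2.10 Å for C8-C2 and 2.60 Å for S3-N1 at the transition state. The finished ring has a C8-C2 distance of 1.54 Å at the product end of the path and an S3-N1 distance of 1.75 Å.

Next I need a measure of bonding. The bond orders are of Wiberg's kind, in the IAO basis and the charges are IAO charges, at B3LYP-D3(BJ)/def2-SVP. How far has each bond come? The saddle point carries C8-C2 with a bond order of 0.36 at the transition state and S3-N1 with a bond order of 0.27. The two bonds that lose order stand beside them, with C8-N4 with a bond order of 2.01 and C2-N1 with a bond order of 1.59. I convert the new bonds to progress: C8-C2 stands at 37% of its change in bond order, and S3-N1 stands at 28% of its change in bond order. Where does that put the saddle point? The two forming bonds have made 33% of their change in bond order on average, and the saddle point is early. Along the path the bonds change in one stage.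

Which orbital pair lies closer? The gap from the HOMO of partner B to the LUMO of partner A at B3LYP-D3(BJ)/def2-SVP, 4.4 eV, is smaller than the gap from the HOMO of partner A to the LUMO of partner B at B3LYP-D3(BJ)/def2-SVP, 6.6 eV.

I turn to energies now. Energies are given in free energy (harmonic, 1 atm) at ωB97M-V/def2-TZVP//B3LYP-D3(BJ)/def2-SVP in the gas phase and a barrier is counted from the separated molecules, unless something else is named. What does it cost to bend each partner into shape? The electronic distortion energy of partner A at B3LYP-D3(BJ)/def2-SVP in the gas phase, 19.4 kcal/mol, is larger than that of partner B, 8.5 kcal/mol. What does the interaction between the two partners add? The 19.4 kcal/mol of electronic energy to distort partner A, the 8.5 kcal/mol of electronic energy to distort partner B and the electronic interaction energy of -18.8 kcal/mol between them add up to the barrier of 9.1 kcal/mol in electronic energy above the separated molecules at B3LYP-D3(BJ)/def2-SVP in the gas phase.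

Back to free energy. For the climb itself, the calculation gives a barrier that comes to 28.1 kcal/mol above the separated molecules, in free energy (harmonic, 1 atm) at ωB97M-V/def2-TZVP//B3LYP-D3(BJ)/def2-SVP in the gas phase. The step ends with a reaction energy that comes to -25.6 kcal/mol between the separate, relaxed molecules of the two sides, in free energy (harmonic, 1 atm) at ωB97M-V/def2-TZVP//B3LYP-D3(BJ)/def2-SVP in the gas phase.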